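The question is what the step `C[n:5]1[n:7][n:2][c:3](CC2OCCO2)[n:1]1>>C[N-:5][N+:1]#[C:3]CC1OCCO1.[N:7]#[N:2]` does at its reacting atoms and what barrier it carries. A methyl group sits on N5, and a methylene group on C3 links that carbon to the acetal carbon of a saturated five-membered ring with two oxygen atoms. The step drawn here, read from left to right, is a loss of dinitrogen from a 2-substituted tetrazole to a nitrile imine. The reactant's nitrogen-rich ring has five atoms, joined in the order N5, N7, N2, C3, N1, with C3 as its one carbon and N5 between N7 and N1. N1, N2 and N7 bear no substituent. C3-N2 breaks and N5-N7 breaks, and the pair N7 and N2 leaves as `[N:7]#[N:2]`, in which N7-N2 is drawn as a triple bond. The other product is the open chain `C[N-:5][N+:1]#[C:3]CC1OCCO1`. There C3-N1 is drawn as a triple bond, and C3 has N1 and the methylene group as its two neighbours. N1 carries a formal positive charge and N5 a formal negative charge. Each barrier stands above the reactant at its lowest located minimum; barriers are told in electronic energy, at B3LYP-D3(BJ)/def2-SVP; a solvent model enters by single points alone, on the geometries optimised in the gas phase. This step's barrier is 42.7 kcal/mol in the gas phase and 46.0 kcal/mol in a conductor-like polarizable continuum model of acetonitrile, a shift of +3.3 kcal/mol with the change of medium. Among the steps counted for the class, 274 in all, the shifts centre on a median of +3.0 kcal/mol, with eight of ten inside +1.0 kcal/mol to +3.6 kcal/mol; this step is one of the counted; it lies within that span. Should a further step of the class come up, the class's rule gives that step's barrier in the conductor-like model of acetonitrile as the one in the gas phase plus 3.0 kcal/mol, plus or minus 2.0 kcal/mol, the farthest that the span runs from its median; the margin tells how well the one medium's barrier can stand in for the other's, nothing on the continuum model's accuracy; the margin of this class is larger than half of its median shift (2.0 kcal/mol against 3.0 kcal/mol): in eight of ten counted steps the barrier shifts the same way, by +1.0 kcal/mol at one end and +3.6 kcal/mol at the other. On the present step 42.7 kcal/mol plus 3.0 kcal/mol comes out at 45.7 kcal/mol, and the calculation in the conductor-like model of acetonitrile has 46.0 kcal/mol, a distance of 0.3 kcal/mol, inside the margin; had nothing been added, 3.3 kcal/mol would lie between the two.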